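Which of the two ways of adding `C#[N+][CH2-]` across the double bond of `C/C=C/C(=O)CC` has the lower computed barrier, and how do the two transition states compare?

In `CCC(=O)/[CH:6]=[CH:2]/C` the double bond runs between C2 and C6. C2 carries a methyl group and one hydrogen. C6 carries one hydrogen and the carbonyl group, whose other side is an ethyl group. In `[CH:4]#[N+:9][CH2-:8]` C4 bears one hydrogen and is joined by a triple bond to N9, which bears the positive formal charge. N9 is joined in turn to C8, a methylene end with the negative formal charge.

Two orientations are open, each with two new carbon-carbon bonds. Path 1 is drawn as `[CH:4]#[N+:9][CH2-:8].CCC(=O)/[CH:6]=[CH:2]/C>>CCC(=O)[C@@H:6]1[CH2:8][N:9]=[CH:4][C@H:2]1C`. In it C4-C2 forms and C8-C6 forms. The methylene end C8 is then bound to the carbon that bears the carbonyl group, and C4 to the carbon that bears the methyl group. Path 2 is drawn as `[CH:4]#[N+:9][CH2-:8].CCC(=O)/[CH:6]=[CH:2]/C>>CCC(=O)[C@@H:6]1[CH:4]=[N:9][CH2:8][C@H:2]1C`. In it C4-C6 forms and C8-C2 forms. Here C4 is bound to the carbon that bears the carbonyl group, and C8 to the carbon that bears the methyl group. The double bond between C2 and C6 drops to a single bond on both paths, and the triple bond between C4 and N9 drops to a double bond. The products, `CCC(=O)[C@@H]1CN=C[C@H]1C` and `CCC(=O)[C@@H]1C=NC[C@H]1C`, each hold a five-membered ring with a carbon-nitrogen double bond.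

The forecaster reasoned that charge would pass from the three-atom partner to the enone. The forecaster thought, probably mistakenly, that C8 would be the nucleophilic end of that partner and that C4 would be the electrophilic end; in a simple nitrile ylide like this one the nucleophilic end is usually the nitrile carbon, C4. The forecaster reasoned that the carbonyl group would make C2 the electrophilic carbon of the double bond and that C6 would carry the negative charge of a developing enolate. On those premises, the forecaster judged that the best match would join C8 to C2 and C4 to C6. The forecaster accordingly argued that path 1 would run against the polarisation of the enone. The forecaster expected that path 2 would have the lower barrier, and that the gap would be clear.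

Unless something else is named, an energy here is an electronic energy at ωB97M-V/def2-TZVP on geometries from B3LYP-D3(BJ)/def2-SVP in the gas phase and a barrier is counted from the separated molecules. The blind forecast that path 2 would have the lower barrier does not hold: the barrier in electronic energy above the separated molecules at ωB97M-V/def2-TZVP//B3LYP-D3(BJ)/def2-SVP in the gas phase on path 2, 3.6 kcal/mol, is higher than that on path 1, 2.1 kcal/mol. On the size of the separation, the blind forecast of 4.0 kcal/mol for the gap by which path 2 would lie below the other, both barriers taken in electronic energy above the separated molecules at ωB97M-V/def2-TZVP//B3LYP-D3(BJ)/def2-SVP in the gas phase, came out 5.5 kcal/mol too large.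

The geometry comes next. Take path 1, which makes C4-C2 and C8-C6. The optimised saddle point there has lengths of 2.26 Å for C4-C2 and 2.77 Å for C8-C6 at the transition state of path 1. Path 2 makes C4-C6 and C8-C2. Its saddle point shows lengths of 2.53 Å for C4-C6 and 2.32 Å for C8-C2 at the transition state of path 2. Both saddle points are s-cis: the oxygen of the carbonyl group stands on the same side of its bond to C6 as the double bond between C2 and C6.

Setting the two paths side by side, path 1 is favoured over path 2, of the paths computed. In numbers, the barrier in electronic energy above the separated molecules at ωB97M-V/def2-TZVP//B3LYP-D3(BJ)/def2-SVP in the gas phase of path 1 lies 1.5 kcal/mol below that of path 2.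

What sets the two saddle points apart? As to their place along the reaction, the transition state is early in both paths. The bond orders are of Wiberg's kind, in the IAO basis, at B3LYP-D3(BJ)/def2-SVP. On that scale, the mean share of their change in bond order that the two forming bonds have made at the transition state of path 2, 24%, and that at the transition state of path 1, 22%, are about the same. The next question concerns the balance between the two new bonds: the synchronicity at the transition state of path 1, 0.68, is smaller than that at the transition state of path 2, 0.78.

The product side of the fork comes out with a reaction energy of -73.7 kcal/mol in electronic energy between the separate, relaxed molecules of the two sides at ωB97M-V/def2-TZVP//B3LYP-D3(BJ)/def2-SVP in the gas phase on path 1. Its counterpart is a reaction energy of -72.7 kcal/mol in electronic energy between the separate, relaxed molecules of the two sides at ωB97M-V/def2-TZVP//B3LYP-D3(BJ)/def2-SVP in the gas phase on path 2. A second pair of barriers belongs here: the barrier in electronic energy above the separated molecules at B3LYP-D3(BJ)/def2-SVP in the gas phase on path 1, -0.7 kcal/mol, is lower than that on path 2, 0.9 kcal/mol.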